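`C[c:4]1[cH:6]o[c:8](N)[cH:7]1`

Let us start with the ring of three atoms on the board: C6, C8 and the oxygen that already joins them. In the reactant `C[c:4]1[cH:6]o[c:8](N)[cH:7]1` these sit in a five-membered ring, with the oxygen bridging C6 and C8, the amino group on C8 and the methyl group on C4. In the product `C[C:4]1=[CH:7][C:8]2(N)O[CH:6]21` the same oxygen still bridges the same two carbons, and now C6 and C8 are bonded to each other as well. The whole change, written out, is `C[c:4]1[cH:6]o[c:8](N)[cH:7]1>>C[C:4]1=[CH:7][C:8]2(N)O[CH:6]21`.

We read the bonds off the two drawings. C8-C6 forms, and it is the only new bond. Around it the bonds among the carbons are redrawn. C8-C7 drops to a single bond. C4-C7 rises to a double bond. C4-C6 drops to a single bond. Nothing is cut; the oxygen keeps both of its carbon neighbours, and the product carries a three-membered ring fused onto a four-membered ring.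

What do we want to know? How high does the energy stand along the way? Where on the path does the transition state lie? How long is the new bond at the points we stop at, and what is its bond order there? Does the path run through in one go or in several?

Two conventions go in the corner of the board, so that we need not repeat ourselves. For the bookkeeping of bonds, by bond order is meant the Wiberg bond order in the IAO basis, by charge the IAO charge. For the heights, energies are given in electronic energy at B3LYP-D3(BJ)/def2-SVP in the gas phase, unless something else is named, and a barrier is counted from the minimum at the reactant end of the path.

Now we walk from the reactant end toward the product end, and the thing to watch is the distance across the ring between the two carbons next to oxygen. At our opening stop, at 25% of the stretch of the path in which the bonds change the electronic energy at B3LYP-D3(BJ)/def2-SVP in the gas phase is 88.1 kcal/mol above the minimum at the reactant end of the path, with C8-C6 at 1.87 Å (bond order 0.34).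

The next thing to ask is where the top is. In the calculation the transition state lies at 34% of the stretch of the path in which the bonds change. As for its character, judged by how far the bond changes have come, the transition state is central.

We write the height of that top beside it. The path itself has a barrier in electronic energy above the minimum at the reactant end of the path at B3LYP-D3(BJ)/def2-SVP in the gas phase that comes to 88.5 kcal/mol. On the same geometries, the single-point calculation gives a barrier in electronic energy above the minimum at the reactant end of the path at ωB97M-V/def2-TZVP//B3LYP-D3(BJ)/def2-SVP in the gas phase that comes to 85.8 kcal/mol.

How far along is the new bond when we measure it against its own total change? Here C8-C6 reaches half of its change at 42% of the stretch of the path in which the bonds change. On the question of stages, the path runs in one stage.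

What remains is the product end of the stretch. There we look once more at the same two carbons, at the length between them, at the bond order, and at the energy that belongs to that place. The computed path shows that at 98% of the stretch of the path in which the bonds change the electronic energy at B3LYP-D3(BJ)/def2-SVP in the gas phase is 74.9 kcal/mol above the minimum at the reactant end of the path, with C8-C6 at 1.50 Å (bond order 0.87).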